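At the reactant end of the path, before any bond has started to change, the atoms belong to two separate molecules, and the step as drawn runs `[CH:4]#[N+:6][CH2-:2].C[C:8](C=O)=[CH2:5]>>C[C@@:8]1(C=O)[CH:4]=[N:6][CH2:2][CH2:5]1`. As drawn, from left to right, this step is a 1,3-dipolar cycloaddition of a nitrile ylide to an alkene.

What is the ylide partner? It is `[CH:4]#[N+:6][CH2-:2]`, a chain of three heavy atoms. C4 carries one hydrogen and is joined to N6 by a triple bond. N6 bears a formal positive charge and is joined to C2 by a single bond. C2 carries two hydrogens and bears a formal negative charge. Hydrogen is all that sits on the two carbon ends of this chain, and N6 stands between them.

What is the alkene partner? It is `C[C:8](C=O)=[CH2:5]`, and its double bond joins C5 and C8. C5 is a methylene end with two hydrogens. C8 carries no hydrogen: it bears a methyl group and a formyl group. The carbon-oxygen double bond of the formyl group therefore stands right next to the alkene, attached through C8. The substituents of this partner all sit on C8, and C5 has none.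

Which bonds change between the labelled atoms? Two new bonds join the partners. C4-C8 forms, linking the end of the ylide that carries one hydrogen to the alkene carbon that carries the methyl and formyl groups. C2-C5 forms, linking the methylene end of the ylide to the methylene end of the alkene. In the same step, C8-C5 drops to a single bond.

What stands at the product end? The product is `C[C@@:8]1(C=O)[CH:4]=[N:6][CH2:2][CH2:5]1`, a five-membered ring that runs through C8, C4, N6, C2 and C5 and back to C8. C4 keeps its one hydrogen and is drawn with a double bond to N6. N6 and C2 carry no formal charge, and C2 and C5 are both methylene groups of the ring. C8 has four carbon neighbours: C4, C5, the methyl carbon and the formyl carbon. It is drawn with one defined configuration.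

A bond's progress is the share made of its change in Wiberg bond order from end to end of the path; the energies, electronic, in the gas phase, at B3LYP-D3(BJ)/def2-SVP, count from the complex of the two partners. 5.3 kcal/mol up to the saddle point, -60.1 kcal/mol from end to end of the path. The saddle point has C4-C8 at 2.54 Å (bond order 0.16) and C2-C5 at 2.37 Å (bond order 0.28).

21%: so far, on the mean, the two forming bonds have come at the saddle point; over 166 steps of the class, computed alike, the median is 23%, and the middle eight tenths run from 17% to 27%: this step lies inside that span. These steps split at their median reaction energy, -61.9 kcal/mol: the more downhill half has its saddle points at a median of 22%, the other half at 24%: in this class the bonds have come less far at the saddle points of the more downhill steps; this step is of the less downhill half. Its class beside two others computed alike, in the order of their median reaction energies; each gives that median and the median of how far the bonds have come at the saddle points: this step's class, 166 steps: -61.9 kcal/mol, 23%; a 1,3-dipolar cycloaddition of a sulfine (a thiocarbonyl oxide) to an alkene, 299 steps: -30.6 kcal/mol, 37%; a Cope rearrangement, 509 steps: -2.0 kcal/mol, 49%. On a next step of this step's class allow for 6 points to either side of the class's median: eight of ten or more of its steps lie within that; less far the more downhill that next step is. For steps of this kind the more reliable ωB97M-V/def2-TZVP puts the reaction energy about 8 kcal/mol lower than B3LYP-D3(BJ)/def2-SVP does, which would make it about -68 kcal/mol for this step. At ωB97M-V/def2-TZVP the median reaction energy for this step's class would be about -70 kcal/mol in place of -61.9 kcal/mol. At ωB97M-V/def2-TZVP the median reaction energy for the 1,3-dipolar cycloaddition of a sulfine to an alkene would be about -27 kcal/mol in place of -30.6 kcal/mol.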